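`[N-:6]=[N+:4]=[O:8].C1CC([CH:9]=[CH2:3])C1`

As drawn, a cyclobutyl ring and one hydrogen sit on C9 of the alkene, two hydrogens sit on its methylene end C3, and the other molecule ends in an oxygen, O8, and a nitrogen, N6: `[N-:6]=[N+:4]=[O:8].C1CC([CH:9]=[CH2:3])C1>>C1CC([C@@H:9]2[N:6]=[N:4][O:8][CH2:3]2)C1`. As drawn, from left to right, this step is a 1,3-dipolar cycloaddition of nitrous oxide to an alkene. Nitrous oxide is an open chain of three atoms with N4 in the middle, double bonds to both ends, a formal negative charge on N6 and a formal positive charge on N4. The alkene is vinylcyclobutane. The product is a five-membered ring of O8, N4, N6, C9 and C3, and it carries no formal charges. The new bonds are O8-C3, from the oxygen end to the methylene carbon, and N6-C9, from the nitrogen end to the ring-bearing carbon. C3-C9 drops to a single bond and O8-N4 drops to a single bond. C9 is a stereocentre in the product, drawn with one defined configuration. Electronic energies in the gas phase are used throughout; by reaction energy is meant the difference between the separate, relaxed molecules of the two sides; one set of geometries, optimised at B3LYP-D3(BJ)/def2-SVP, serves both levels. From B3LYP-D3(BJ)/def2-SVP to ωB97M-V/def2-TZVP this step's reaction energy goes from -8.9 kcal/mol to -12.8 kcal/mol: a shift of -3.9 kcal/mol. For this class (152 counted steps), the shift has its median at -5.0 kcal/mol; -6.2 kcal/mol to -3.9 kcal/mol holds eight of ten; this step, one of those counted, lies at the upper end of that span. For a further step in this class, its reaction energy at B3LYP-D3(BJ)/def2-SVP less 5.0 kcal/mol stands for the one at ωB97M-V/def2-TZVP, give or take 1.2 kcal/mol (how far the span above reaches from its median); the margin is on the shift between the two levels alone, not on how accurate either level is. For this step the rule yields -8.9 kcal/mol less 5.0 kcal/mol, that is -13.9 kcal/mol; at ωB97M-V/def2-TZVP the calculation gives -12.8 kcal/mol, 1.1 kcal/mol away, inside the margin.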